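In `C[C@@H:1]1[CH:5]=[CH:4][C@H:6]1c1ccccc1>>C/[CH:1]=[CH:5]/[CH:4]=[CH:6]/c1ccccc1` one bond has to break: C1-C6, the ring bond between the carbon that bears the methyl group and the carbon that bears the phenyl group. C1-C5 rises to a double bond, C4-C6 rises to a double bond, and C5-C4 drops to a single bond. The step drawn here, read from left to right, is an electrocyclic ring opening of a cyclobutene.

What has to be known before anyone quotes a barrier for this step? Which kind of energy is meant? From which starting point is the count made? How far does the number move when either choice changes? Energies are given in electronic energy at ωB97M-V/def2-TZVP//B3LYP-D3(BJ)/def2-SVP in the gas phase and a barrier is counted from the reactant at its lowest located minimum, unless something else is named.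

The bare figure comes first, and the calculation finds a barrier of 30.1 kcal/mol at ωB97M-V/def2-TZVP//B3LYP-D3(BJ)/def2-SVP in the gas phase, in electronic energy, above the reactant at its lowest located minimum. Can that stand as it is? Zero-point energy is the vibrational energy that a molecule retains even in its lowest vibrational state. Once it is included, the step has a barrier of 28.2 kcal/mol at ωB97M-V/def2-TZVP//B3LYP-D3(BJ)/def2-SVP in the gas phase, in electronic energy with zero-point energy, above the reactant at its lowest located minimum. Taken as a shift on its own, at B3LYP-D3(BJ)/def2-SVP in the gas phase, electronic energy with zero-point energy in place of electronic energy lowers the barrier, counted from the reactant at its lowest located minimum, by 1.9 kcal/mol.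

Enthalpy is the next kind of energy to ask about. It brings a barrier of 28.3 kcal/mol at ωB97M-V/def2-TZVP//B3LYP-D3(BJ)/def2-SVP in the gas phase, in enthalpy, above the reactant at its lowest located minimum. As a shift, at B3LYP-D3(BJ)/def2-SVP in the gas phase, enthalpy in place of electronic energy lowers the barrier, counted from the reactant at its lowest located minimum, by 1.8 kcal/mol.

Free energy comes next, first with harmonic vibrations, and the saddle point then stands at a barrier of 27.9 kcal/mol at ωB97M-V/def2-TZVP//B3LYP-D3(BJ)/def2-SVP in the gas phase, in free energy (harmonic, 1 atm), above the reactant at its lowest located minimum. How much hangs on the low modes? Treated after Grimme, they give a barrier of 28.0 kcal/mol at ωB97M-V/def2-TZVP//B3LYP-D3(BJ)/def2-SVP in the gas phase, in free energy (low modes after Grimme, 1 atm), above the reactant at its lowest located minimum. As a shift, at B3LYP-D3(BJ)/def2-SVP in the gas phase, free energy (low modes after Grimme, 1 atm) in place of electronic energy lowers the barrier, counted from the reactant at its lowest located minimum, by 2.1 kcal/mol.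

And the standard state? The harmonic treatment at the other standard state has a barrier of 27.9 kcal/mol at ωB97M-V/def2-TZVP//B3LYP-D3(BJ)/def2-SVP in the gas phase, in free energy (harmonic, 1 M), above the reactant at its lowest located minimum. The low-mode treatment there has a barrier of 28.0 kcal/mol at ωB97M-V/def2-TZVP//B3LYP-D3(BJ)/def2-SVP in the gas phase, in free energy (low modes after Grimme, 1 M), above the reactant at its lowest located minimum.

One question remains open: from where has all of this been counted? The zero so far is the one named at the outset. A second starting point exists, and from it the path has a barrier of 30.0 kcal/mol at ωB97M-V/def2-TZVP//B3LYP-D3(BJ)/def2-SVP in the gas phase, in electronic energy, above the minimum at the reactant end of the path.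

Where does the step lead? The step shows a -9.3 kcal/mol reaction energy at ωB97M-V/def2-TZVP//B3LYP-D3(BJ)/def2-SVP in the gas phase, in electronic energy, between the minima at the two ends of the path. The path also shows a -14.7 kcal/mol reaction energy at B3LYP-D3(BJ)/def2-SVP in the gas phase, in electronic energy, between the minima at the two ends of the path.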